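Start with the ring in which the bonds change: in `CS(=O)(=O)[N:7]=[N+:1]=[N-:8].c1cc([C:9]#[CH:4])co1>>CS(=O)(=O)[n:7]1[n:1][n:8][cH:4][c:9]1-c1ccoc1` the reacting atoms N7, N1, N8, C4 and C9 form a ring of five atoms at the saddle point. As drawn, from left to right, this step is a 1,3-dipolar cycloaddition of an azide to an alkyne.

Read the structures with me. On the left you have a chain of three nitrogens, N7, N1 and N8, with the methylsulfonyl group on N7. Beside it stands the alkyne: C9 carries the furan ring, and C4 carries the hydrogen. What must happen? Look at the product: N7 is bonded to C9 and N8 is bonded to C4, so two bonds form, N7-C9 and N8-C4. The methylsulfonyl group stays on N7, the furan ring stays on C9, and N7, N1, N8, C4 and C9 make up the five-membered ring of the product as drawn.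

Where do the geometries come from? The saddle point and the minima on both sides were optimised at B3LYP-D3(BJ)/def2-SVP in the gas phase, and every other level here is a single point on those geometries. Two questions are open for you. How far does the barrier shift at each of the other levels? And how high is it at each one?

One convention comes in here: what follows is electronic energy at B3LYP-D3(BJ)/def2-SVP in the gas phase, with each barrier counted from the separated molecules, wherever nothing else is named.

Take the shifts level by level. From B3LYP-D3(BJ)/def2-SVP to B3LYP/6-31G(d)//B3LYP-D3(BJ)/def2-SVP the barrier, counted from the separated molecules, rises by 6.4 kcal/mol; both barriers are in electronic energy in the gas phase. Next, from B3LYP-D3(BJ)/def2-SVP to M06-2X/def2-TZVP//B3LYP-D3(BJ)/def2-SVP the barrier, counted from the separated molecules, rises by 10.9 kcal/mol; both barriers are in electronic energy in the gas phase. And for the remaining level, from B3LYP-D3(BJ)/def2-SVP to ωB97M-V/def2-TZVP//B3LYP-D3(BJ)/def2-SVP the barrier, counted from the separated molecules, rises by 7.8 kcal/mol; both barriers are in electronic energy in the gas phase.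

So what are the barriers themselves? The geometry's own level gives you a 13.0 kcal/mol barrier above the separated molecules, in electronic energy at B3LYP-D3(BJ)/def2-SVP in the gas phase. The first single point gives a 19.4 kcal/mol barrier above the separated molecules, in electronic energy at B3LYP/6-31G(d)//B3LYP-D3(BJ)/def2-SVP in the gas phase. Next comes a 23.9 kcal/mol barrier above the separated molecules, in electronic energy at M06-2X/def2-TZVP//B3LYP-D3(BJ)/def2-SVP in the gas phase. Then comes a 20.8 kcal/mol barrier above the separated molecules, in electronic energy at ωB97M-V/def2-TZVP//B3LYP-D3(BJ)/def2-SVP in the gas phase.

Now the other end of the path: how do the two reactants stand against the product? Begin again at the geometry's own level, with a reaction energy that comes to -67.6 kcal/mol between the separate, relaxed molecules of the two sides, in electronic energy at B3LYP-D3(BJ)/def2-SVP in the gas phase. The first single point gives a reaction energy that comes to -59.6 kcal/mol between the separate, relaxed molecules of the two sides, in electronic energy at B3LYP/6-31G(d)//B3LYP-D3(BJ)/def2-SVP in the gas phase. Next comes a reaction energy that comes to -60.6 kcal/mol between the separate, relaxed molecules of the two sides, in electronic energy at M06-2X/def2-TZVP//B3LYP-D3(BJ)/def2-SVP in the gas phase. Then comes a reaction energy that comes to -64.0 kcal/mol between the separate, relaxed molecules of the two sides, in electronic energy at ωB97M-V/def2-TZVP//B3LYP-D3(BJ)/def2-SVP in the gas phase.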